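`CC[N+:1](=[CH2:3])[C-:2](C#N)[C:4](C1CCCC1)=[O:7]>>CC[N:1]1[CH2:3][O:7][C:4](C2CCCC2)=[C:2]1C#N`

`CC[N+:1](=[CH2:3])[C-:2](C#N)[C:4](C(OC)OC)=[O:7]>>CC[N:1]1[CH2:3][O:7][C:4](C(OC)OC)=[C:2]1C#N`

As drawn, from left to right, either reaction is a ring closure of an acyl azomethine ylide to a 4-oxazoline.

The single change between the two structures is the group on C4: a saturated five-membered carbocycle in the cyclopentyl member, and a carbon bearing one hydrogen and two methoxy groups in the dimethoxymethyl member. Everything else in the two reactants is identical. In each, N1 carries a formal positive charge, an ethyl group and a double bond to the methylene carbon C3. C2 carries a formal negative charge, a cyano group and the carbonyl carbon C4, whose oxygen is O7. The two reactions make the same changes. C3-O7 forms and closes the ring, and no bond breaks outright. N1-C3 drops to a single bond, C4-O7 drops to a single bond, and C2-C4 rises to a double bond. The varied group is attached directly to C4, an atom bonded to O7, which is one end of the new bond. Each product is a neutral five-membered ring containing one nitrogen and one oxygen. That ring runs through N1, C3, O7, C4 and C2, with the ethyl group still on N1 and the cyano group still on C2.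

At 1.0 kcal/mol or less a gap counts as too close to call; each structure is the one optimised at B3LYP-D3(BJ)/def2-SVP, whatever the level of its energy; both members' barriers are counted from the reactant at its lowest located minimum; the barriers are given in electronic energy, in the gas phase. The cyclopentyl member comes to a barrier of 10.0 kcal/mol at B3LYP-D3(BJ)/def2-SVP, the dimethoxymethyl member to one of 8.3 kcal/mol; the dimethoxymethyl member's is the lower by 1.7 kcal/mol. The barriers at ωB97M-V/def2-TZVP are 8.0 kcal/mol for the cyclopentyl member and 6.7 kcal/mol for the dimethoxymethyl member, a gap of 1.3 kcal/mol with the dimethoxymethyl member as the lower. Set against B3LYP-D3(BJ)/def2-SVP, ωB97M-V/def2-TZVP moves the cyclopentyl member's barrier by -2.0 kcal/mol and the dimethoxymethyl member's by -1.6 kcal/mol; taken as the dimethoxymethyl member's barrier less the cyclopentyl member's, the gap is -1.7 kcal/mol at B3LYP-D3(BJ)/def2-SVP and -1.3 kcal/mol at ωB97M-V/def2-TZVP, a move of 0.4 kcal/mol. For the 30 pairs counted in this class, which 33 reactions make up, a single barrier moves by a median of 2.2 kcal/mol, the gap of a pair by a median of 0.4 kcal/mol, signs left aside; eight of ten gaps stay within 0.6 kcal/mol; of the 16 pairs whose gap is called at B3LYP-D3(BJ)/def2-SVP, the order at ωB97M-V/def2-TZVP is the same in 12, the reverse in none and too close to call in 4; this pair is one of those counted. When a further pair of the class is taken up, carry the gap over from B3LYP-D3(BJ)/def2-SVP to ωB97M-V/def2-TZVP unchanged and allow 0.6 kcal/mol, which covers eight cases of ten; a barrier by itself moves by 2.2 kcal/mol in the median, at least twice as far as a gap (0.4 kcal/mol); how true either level is lies outside these numbers. Here the gap moves by 0.4 kcal/mol, which is within the allowance of 0.6 kcal/mol; the pair's order holds: the dimethoxymethyl member has the lower barrier at B3LYP-D3(BJ)/def2-SVP and at ωB97M-V/def2-TZVP.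

How often such an estimate holds was counted on some computed cases of the class; for further cases it may hold less often.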